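Reading the drawing, starting with what sits at the reacting atoms: `C[N+:9](C)([CH2:7][CH3:5])[CH-:4]c1ccco1>>[CH2:5]=[CH2:7].C[N:9](C)[CH2:4]c1ccco1`. On the left, N9 carries the formal plus charge and bears two methyl groups, an ethyl group and C4. C7 is the methylene carbon of that ethyl group, bonded to N9, and C5 is its methyl end, with H5 among its three hydrogens. C4 carries the formal minus charge, keeps one hydrogen of its own and is bonded to a furan ring at the ring carbon next to the oxygen. The two formal charges sit on neighbouring atoms, and the molecule is neutral overall. The step drawn here, read from left to right, is an alpha',beta elimination of a free ammonium ylide over five centres, the ylide carbon taking the beta hydrogen, giving an alkene and a tertiary amine. Three drawn bonds are at stake here. The H5-C5 bond breaks and the H5-C4 bond forms. The C7-N9 bond breaks as well. C5-C7 rises to a double bond, and that double bond is the whole of the alkene that leaves. In the amine, C4 has the former H5 as a second hydrogen and no charge, and N9 has a lone pair and no charge. Electronic energies in the gas phase, barriers from the reactant at its lowest located minimum; both levels on geometries from B3LYP-D3(BJ)/def2-SVP. 10.0 kcal/mol at B3LYP-D3(BJ)/def2-SVP, 20.8 kcal/mol at ωB97M-V/def2-TZVP: this step's barrier moves by +10.8 kcal/mol between the two. The class's own record, 35 steps computed alike: a median move of +9.1 kcal/mol, eight of ten from +6.4 kcal/mol to +10.0 kcal/mol: this step lies over the upper end of that span. For a next step computed alike, put the ωB97M-V/def2-TZVP barrier at the B3LYP-D3(BJ)/def2-SVP barrier plus the class's median, allowance 2.7 kcal/mol: among the steps counted the allowance covered eight of ten or more. This step's own barriers, 10.0 kcal/mol at B3LYP-D3(BJ)/def2-SVP and 20.8 kcal/mol at ωB97M-V/def2-TZVP, differ by 10.8 kcal/mol; the sum comes to 19.1 kcal/mol with the median, 1.7 kcal/mol away: within the allowance; the allowance is the longer of the span's two sides from the median, so a step beyond the end nearer the median can still lie within the allowance. This step is one of the 35 steps counted.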